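I begin with the ring in which the bonds change, and I need the drawing for that: `C[C:5](C)=[N+:2]=[N-:8].c1cncc(C[C:7]#[CH:9])c1>>C[C:5]1(C)[N:2]=[N:8][CH:9]=[C:7]1Cc1cccnc1`. At the saddle point the reacting atoms form a ring of five: C5, N2, N8, C9 and C7. The step drawn here, read from left to right, is a 1,3-dipolar cycloaddition of a diazo compound to an alkyne.

Now I read the labels. C5 carries two methyl groups and stands double-bonded to N2. N8 is the end atom of the diazo unit. C7 and C9 are the two alkyne carbons. C9 carries a hydrogen, and C7 carries the methylene group that leads to the pyridine ring. Two bonds form. C5-C7 is one new bond. N8-C9 is the other. C5-N2 drops to a single bond. C7-C9 is drawn triple on the left and double on the right.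

The saddle point and the minima on both sides were optimised at B3LYP-D3(BJ)/def2-SVP. Every other level here is a single point on those structures. That much is fixed. Now my open questions. How high is the barrier at the level of the optimisation? What does each other level give for it? What reaction energy goes with each? How far does each barrier stand from the starting one?

Unless something else is named, an energy here is an electronic energy at B3LYP-D3(BJ)/def2-SVP in the gas phase and a barrier is counted from the separated molecules. The calculation gives this step a barrier that comes to 9.3 kcal/mol in electronic energy above the separated molecules at B3LYP-D3(BJ)/def2-SVP in the gas phase. That is my reference. Now the single points, one name at a time. The first yields a barrier that comes to 18.9 kcal/mol in electronic energy above the separated molecules at B3LYP/def2-SVP//B3LYP-D3(BJ)/def2-SVP in the gas phase. The second yields a barrier that comes to 7.9 kcal/mol in electronic energy above the separated molecules at B3LYP-D3(BJ)/6-31G(d)//B3LYP-D3(BJ)/def2-SVP in the gas phase. I move on to the third and write down a barrier that comes to 14.7 kcal/mol in electronic energy above the separated molecules at M06-2X/def2-TZVP//B3LYP-D3(BJ)/def2-SVP in the gas phase. The fourth brings a barrier that comes to 10.9 kcal/mol in electronic energy above the separated molecules at PBE0-D3(BJ)/def2-TZVP//B3LYP-D3(BJ)/def2-SVP in the gas phase. The fifth brings a barrier that comes to 12.7 kcal/mol in electronic energy above the separated molecules at ωB97M-V/def2-TZVP//B3LYP-D3(BJ)/def2-SVP in the gas phase.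

I turn to the product now, in the same order. My reference entry is a -57.7 kcal/mol reaction energy in electronic energy between the separate, relaxed molecules of the two sides at B3LYP-D3(BJ)/def2-SVP in the gas phase. Next I note a -48.0 kcal/mol reaction energy in electronic energy between the separate, relaxed molecules of the two sides at B3LYP/def2-SVP//B3LYP-D3(BJ)/def2-SVP in the gas phase. Beside it goes a -61.6 kcal/mol reaction energy in electronic energy between the separate, relaxed molecules of the two sides at B3LYP-D3(BJ)/6-31G(d)//B3LYP-D3(BJ)/def2-SVP in the gas phase. Then comes a -55.6 kcal/mol reaction energy in electronic energy between the separate, relaxed molecules of the two sides at M06-2X/def2-TZVP//B3LYP-D3(BJ)/def2-SVP in the gas phase. After that I have a -62.5 kcal/mol reaction energy in electronic energy between the separate, relaxed molecules of the two sides at PBE0-D3(BJ)/def2-TZVP//B3LYP-D3(BJ)/def2-SVP in the gas phase. The list closes with a -60.9 kcal/mol reaction energy in electronic energy between the separate, relaxed molecules of the two sides at ωB97M-V/def2-TZVP//B3LYP-D3(BJ)/def2-SVP in the gas phase.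

One question remains: how far does each barrier stand from my reference? I take the single points in turn. For the first, in electronic energy in the gas phase, the change from B3LYP-D3(BJ)/def2-SVP to B3LYP/def2-SVP//B3LYP-D3(BJ)/def2-SVP raises the barrier, counted from the separated molecules, by 9.6 kcal/mol. For the second, in electronic energy in the gas phase, the change from B3LYP-D3(BJ)/def2-SVP to B3LYP-D3(BJ)/6-31G(d)//B3LYP-D3(BJ)/def2-SVP lowers the barrier, counted from the separated molecules, by 1.4 kcal/mol. For the third, in electronic energy in the gas phase, the change from B3LYP-D3(BJ)/def2-SVP to M06-2X/def2-TZVP//B3LYP-D3(BJ)/def2-SVP raises the barrier, counted from the separated molecules, by 5.4 kcal/mol. For the fourth, in electronic energy in the gas phase, the change from B3LYP-D3(BJ)/def2-SVP to PBE0-D3(BJ)/def2-TZVP//B3LYP-D3(BJ)/def2-SVP raises the barrier, counted from the separated molecules, by 1.6 kcal/mol. For the fifth, in electronic energy in the gas phase, the change from B3LYP-D3(BJ)/def2-SVP to ωB97M-V/def2-TZVP//B3LYP-D3(BJ)/def2-SVP raises the barrier, counted from the separated molecules, by 3.4 kcal/mol.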